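The opening thought on seeing `COC(=O)[c:1]1c(=O)o[cH:3][cH:8][cH:9]1.Cl[CH:7]=[CH2:2]>>COC(=O)[C@:1]12C(=O)O[C@H:3]([CH:8]=[CH:9]1)[CH2:2][C@@H:7]2Cl` goes to the two bonds that form, C1-C7 and C3-C2. The step drawn here, read from left to right, is a Diels-Alder reaction of a 2-pyrone with an alkene. Partner A is `COC(=O)[c:1]1[cH:9][cH:8][cH:3]oc1=O`, which bears C1, C3, C8 and C9, and partner B is `[CH2:2]=[CH:7]Cl`, which bears C2 and C7.

The six-membered ring of partner A holds C1, C9, C8, C3, a ring oxygen and the lactone carbonyl carbon. C1 bears the ester group and C3 is joined to the ring oxygen. In partner B, chlorine stands on C7 and C2 is the methylene end. In the product, C1 and C3 are joined by three bridges of two atoms each: the lactone carbon and oxygen, C9 and C8, and C7 and C2.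

The forecaster reasoned that the chain C1, C9, C8, C3 would act as the diene, with C7 and C2 as the dienophile. It reasoned that C3 would be the most electrophilic diene position because of the neighbouring ring oxygen and the carbonyl conjugation. C2 was expected to be the more nucleophilic end of partner B because it stands remote from chlorine. The forecaster concluded that C3-C2 should be the more advanced of the two forming bonds at the transition state. The forecaster judged that C1-C7 would be the weaker interaction because it would join the ester-bearing carbon to the chlorine-bearing carbon. At the transition state C3-C2 should be the shorter bond and C1-C7 the longer one.

For the barrier, the forecaster reasoned that the pyrone would give up a limited amount of delocalization energy. It also argued that a weakly activated alkene would still demand a real price. On the look of the transition state, the forecaster reasoned that both forming bonds would still stand well over their final single-bond lengths. The diene was expected to have begun to pyramidalize by then. It concluded that the transition state would be central.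

The calculation now takes over, and the shape of the route comes ahead of its details: the path has a single stage. The optimised saddle point has C3-C2 measuring 2.04 Å at the transition state. The forecast of 2.10 Å for C3-C2 is 0.06 Å longer than the calculated value and counts as a hit. The bond to the chlorine-bearing carbon appears there as C1-C7 measuring 2.37 Å. The forecast of 2.45 Å for C1-C7 is 0.08 Å longer than the calculated value and counts as a hit. For scale, the structure at the far end of the route has C3-C2 measuring 1.54 Å at the product end of the path and C1-C7 measuring 1.56 Å.

Lengths alone leave open how much bonding is present, and a second measure comes in here: by bond order is meant the Wiberg bond order in the IAO basis, by charge the IAO charge, at B3LYP-D3(BJ)/def2-SVP. Turning to the forming bonds, the bond order of C3-C2 at the transition state, 0.48, is larger than that of C1-C7, 0.30. C3-C2 has made 48% of its change in bond order at the transition state, and C1-C7 has made 32% of its change in bond order. On average the two forming bonds stand at 40% of their change in bond order, with a synchronicity of 0.79 at the transition state.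

The drawn structures also ask for changes elsewhere. C9-C8 gains double-bond character, while C1-C9, C8-C3 and C7-C2 each drop to a single bond. Inside the pyrone ring the saddle point carries a C9-C8 bond order of 1.53 at the transition state, a C1-C9 bond order of 1.32 and a C8-C3 bond order of 1.29. The alkene unit of partner B stands at a C7-C2 bond order of 1.45. Between the partners, partner A has taken up 0.07 e of charge at the transition state, and partner B has given up 0.07 e of charge at the transition state. Where on the path does this place the saddle point? The blind forecast that the transition state would be central does not hold: this is an early transition state.

The energies remain, and a frame for them is needed: unless something else is named, an energy here is an electronic energy at PBE0-D3(BJ)/def2-SVP on geometries from B3LYP-D3(BJ)/def2-SVP in the gas phase and a barrier is counted from the separated molecules. The overall step has a reaction energy that comes to -37.1 kcal/mol in electronic energy between the separate, relaxed molecules of the two sides at PBE0-D3(BJ)/def2-SVP//B3LYP-D3(BJ)/def2-SVP in the gas phase. Reaching the saddle point deforms both molecules, and the electronic distortion energy of partner B at B3LYP-D3(BJ)/def2-SVP in the gas phase, 11.4 kcal/mol, is smaller than that of partner A, 23.6 kcal/mol. The 23.6 kcal/mol of electronic energy to distort partner A, the 11.4 kcal/mol of electronic energy to distort partner B and the electronic interaction energy of -21.0 kcal/mol between them add up to the barrier of 14.0 kcal/mol in electronic energy above the separated molecules at B3LYP-D3(BJ)/def2-SVP in the gas phase. The reference height for the step is an 11.2 kcal/mol barrier in electronic energy above the separated molecules at PBE0-D3(BJ)/def2-SVP//B3LYP-D3(BJ)/def2-SVP in the gas phase. The blind forecast of 24.0 kcal/mol for the barrier in electronic energy above the separated molecules at PBE0-D3(BJ)/def2-SVP//B3LYP-D3(BJ)/def2-SVP in the gas phase lies 12.8 kcal/mol over the calculated value.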